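We begin at the board with what sits on the two reacting atoms in `C(Nc1cc(c(F)cc1)Cl)(=O)N([C@@H]1CC[C@]2(c3cc(C#N)ccc3)C[C@@H]2C1)CC[N:9]1CC[C@H](C1)NC(C)=O.c1(F)ccc(cc1)[CH2:6][Br:8]>>CC(=O)N[C@@H]1CC[N@+:9](CCN(C(=O)Nc2ccc(F)c(Cl)c2)[C@@H]2CC[C@]3(c4cccc(C#N)c4)C[C@@H]3C2)([CH2:6]c2ccc(F)cc2)C1.[Br-:8]`. The amine ring of the substrate has five members. N9 is the nitrogen of that ring, with two ring carbons on it and a two-carbon chain as its third substituent. That chain runs out to a urea nitrogen. One methylene separates N9 from the ring carbon bearing the acetamido group. N9 carries no hydrogen. On the other partner, C6 is a methylene with two hydrogens, Br8 and a para-fluorophenyl ring.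

The step is a substitution of halide by a tertiary amine.

N9-C6 forms and C6-Br8 breaks. In the product N9 carries four carbons and a formal positive charge, and Br8 stands alone as bromide. So we have our questions. How long are these two bonds at the saddle point, and how far has each changed there? How straight is the line through C6? Which partner gives electrons, and what is the barrier?

Two reference lengths go on the board: C6-Br8 at 1.96 Å in the path's first minimum and N9-C6 at 1.54 Å at the product end of the path. Between those two pictures stands the saddle point, and the optimised structure there has an N9-C6 length of 1.99 Å and C6-Br8 at 2.62 Å at the saddle. Now the line through C6: how straight is it? The calculation finds N9-C6-Br8 at 155° in the transition state.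

Before we go on, GFN2-xTB supplied charges and Wiberg bond orders. How far has each bond changed at the saddle point? We read an N9-C6 bond order of 0.34 at the saddle point and a C6-Br8 bond order of 0.44.

Which partner gives electrons? In the calculation, the substrate has given up charge at the saddle point, and the fluorobenzyl bromide has taken up charge at the transition state.

That leaves the height of the step.

The neural network potential OrbMol v2 produced geometries and energies.

Throughout, counting starts at the complex of both partners, with gas-phase electronic energy, unless said otherwise. For this step the computation yields a barrier of 29.1 kcal/mol. The path was traced from a single starting conformer. The potential stands in for ωB97M-V/def2-TZVPD.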